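The bonds to be made and broken all lie between labelled atoms of this reaction: `[cH:10]1[cH:8][n:3][n:6][cH:4][n:11]1.CC(C)C[CH:5]=[CH2:2]>>CC(C)C[C@@H:5]1[C@@H:4]2[N:6]=[N:3][C@@H:8]([CH:10]=[N:11]2)[CH2:2]1`. The step drawn here, read from left to right, is a Diels-Alder reaction of an azine with an alkene.

C8-C2 and C4-C5 have to be made, and these are the two new bonds; nothing in the list of changes is a bond broken outright. The remaining changes are changes of bond order among the atoms of the two molecules. The azine `[cH:10]1[cH:8][n:3][n:6][cH:4][n:11]1` is a six-membered ring of three carbons and three nitrogens. Going round it, the atoms run C10, C8, N3, N6, C4, N11 and back to C10, and each of the three carbons carries one hydrogen. The two carbons that react, C8 and C4, stand opposite each other in the ring, with N3 and N6 on one side and C10 and N11 on the other. C4 lies between two nitrogens, N6 and N11, while C8 has N3 on one side and C10 on the other. The alkene `[CH2:2]=[CH:5]CC(C)C` has its double bond at the end of the chain, between C2 and C5. C2 is a methylene end with two hydrogens, and it is the atom joined to C8. C5 bears one hydrogen and an isobutyl group, and it is the atom joined to C4.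

C2-C5 drops to a single bond. In the azine ring, C8-N3, N6-C4, C10-C8 and C4-N11 each drop to a single bond, while N3-N6 and C10-N11 each rise to a double bond.

What is new in the product is a two-carbon bridge, C2 and C5, running from C8 to C4 across the former ring. C4 and C8 are now the bridgeheads of a bicycle with three two-atom bridges, and each bridgehead bears one hydrogen. C2 is a ring methylene, and C5 carries the isobutyl group.

On geometries from B3LYP-D3(BJ)/def2-SVP throughout: electronic energies in the gas phase, with barriers from the separated molecules. -9.3 kcal/mol: by so much this step's barrier moves from B3LYP/def2-SVP, 25.2 kcal/mol, to B3LYP-D3(BJ)/def2-SVP, 15.9 kcal/mol. The class's own record, 221 steps computed alike: a median move of -10.9 kcal/mol, eight of ten from -12.2 kcal/mol to -9.5 kcal/mol: this step lies over the upper end of that span. For a next step of this class computed alike: add the class's median to the barrier at B3LYP/def2-SVP and allow for 1.4 kcal/mol: so near the sum came to the barrier at B3LYP-D3(BJ)/def2-SVP in eight of ten or more of these steps. Held against this step: the sum, 14.3 kcal/mol, lies 1.6 kcal/mol from the barrier at B3LYP-D3(BJ)/def2-SVP, 15.9 kcal/mol: outside the allowance.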